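I begin with what the forecaster could see. It had the structures, the bonds that change, the level and the medium. It had no number of the calculation. I am in the same seat for a moment, so I write the step down.

The step as drawn is `COC(=O)[C:1](S(C)(=O)=O)=[N+:9]=[N-:8].N#CC[C:4]#[CH:3]>>COC(=O)[C@@:1]1(S(C)(=O)=O)[N:9]=[N:8][C:4](CC#N)=[CH:3]1`.

As drawn, from left to right, this step is a 1,3-dipolar cycloaddition of a diazo compound to an alkyne. Partner A is `COC(=O)[C:1](=[N+:9]=[N-:8])S(C)(=O)=O`, which bears C1, N8 and N9, and partner B is `[CH:3]#[C:4]CC#N`, which bears C3 and C4.

I read the atoms. C1 carries the ester group and the sulfonyl group. N9 sits on C1, and N8 is the terminal nitrogen. C3 is the alkyne carbon that bears hydrogen, and C4 bears the cyanomethyl group. Two bonds form, C1-C3 and N8-C4. A ring of five atoms closes: C1, N9, N8, C4 and C3.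

Now the forecaster's line of thought. The forecaster reasoned that the ester and the sulfonyl group would leave C1 electron-poor. It reasoned, mistakenly, that C1 would be the electrophilic end of the dipole and that N8 would be the nucleophilic end; in a diazo compound the nucleophilic end is the carbon. The forecaster judged the alkyne to be nearly unpolarised. It thought that C3 would be the more accessible terminus and the more electron-rich one. The forecaster expected C1-C3 to be the shorter forming bond at the transition state. It expected N8-C4 to be clearly longer. The forecaster thought that the two groups on C1 would make the approach difficult. It argued that the alkyne would offer no strong donor to the dipole. It expected the alkyne to pay a distortion penalty on bending toward the ring. The forecaster expected these costs to set the barrier above the complex of the two partners. It pictured both bonds as only partly made at the transition state. The forecaster concluded that the transition state would be central.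

Now the calculation. The path runs in one stage. The saddle point has a single imaginary frequency of 462i cm-1. C1-C3 makes up 54% of the stretching of the two forming bonds in the imaginary mode, and N8-C4 makes up 46% of the stretching of the two forming bonds in the imaginary mode.

I go to the bond at C3. The optimised structure has a C1-C3 distance of 2.20 Å at the transition state. The forecast of 2.20 Å for C1-C3 is exactly the calculated value and counts as a hit.

Then the bond at C4, where the calculation shows an N8-C4 distance of 2.26 Å. The forecast of 2.52 Å for N8-C4 is 0.26 Å longer than the calculated value.

The finished ring has a C1-C3 distance of 1.48 Å at the product end of the path and an N8-C4 distance of 1.43 Å.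

Lengths alone do not tell me how far the electrons have moved. I need bond orders. The bond orders are of Wiberg's kind, in the IAO basis, at B3LYP-D3(BJ)/def2-SVP. The bond order of C1-C3 at the transition state, 0.32, and that of N8-C4, 0.27, are about the same. The three bonds of the old skeleton stand at a bond order of 1.25 for C1-N9 at the transition state, a bond order of 2.53 for C3-C4 and a bond order of 2.30 for N9-N8. C1-C3 has made 30% of its change in bond order, and N8-C4 has made 25% of its change in bond order. The two forming bonds have made 28% of their change in bond order on average. The blind forecast that the transition state would be central does not hold: this is an early transition state.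

Now for what it costs. The level is ωB97M-V/def2-TZVP//B3LYP-D3(BJ)/def2-SVP in the gas phase and the energies are given in free energy (harmonic, 1 M), unless something else is named; a barrier is counted from the complex of the two partners.

I begin with the orbitals. Partner A has the HOMO of partner A at -7.5 eV at B3LYP-D3(BJ)/def2-SVP and the LUMO of partner A at -2.7 eV at B3LYP-D3(BJ)/def2-SVP. Partner B has the HOMO of partner B at -8.1 eV at B3LYP-D3(BJ)/def2-SVP and the LUMO of partner B at 0.0 eV at B3LYP-D3(BJ)/def2-SVP. The gap from the HOMO of partner B to the LUMO of partner A at B3LYP-D3(BJ)/def2-SVP, 5.4 eV, is smaller than the gap from the HOMO of partner A to the LUMO of partner B at B3LYP-D3(BJ)/def2-SVP, 7.5 eV.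

Next comes the price of reaching the saddle-point geometry. The electronic distortion energy of partner B at B3LYP-D3(BJ)/def2-SVP in the gas phase, 9.4 kcal/mol, is smaller than that of partner A, 21.3 kcal/mol. The two partners then meet with an electronic interaction energy of -16.4 kcal/mol between the two distorted partners at the transition state at B3LYP-D3(BJ)/def2-SVP in the gas phase. The 21.3 kcal/mol of electronic energy to distort partner A, the 9.4 kcal/mol of electronic energy to distort partner B and the electronic interaction energy of -16.4 kcal/mol between them add up to the barrier of 14.3 kcal/mol in electronic energy above the separated molecules at B3LYP-D3(BJ)/def2-SVP in the gas phase.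

Past the saddle point lies the product, with a reaction energy in free energy (harmonic, 1 M) between the minima at the two ends of the path at ωB97M-V/def2-TZVP//B3LYP-D3(BJ)/def2-SVP in the gas phase that comes to -34.4 kcal/mol.

One question remains: how high does the saddle point stand? The calculation arrives at a barrier of 29.0 kcal/mol in free energy (harmonic, 1 M) above the complex of the two partners at ωB97M-V/def2-TZVP//B3LYP-D3(BJ)/def2-SVP in the gas phase. The blind forecast of 27.0 kcal/mol for the barrier in free energy (harmonic, 1 M) above the complex of the two partners at ωB97M-V/def2-TZVP//B3LYP-D3(BJ)/def2-SVP in the gas phase lies 2.0 kcal/mol under the calculated value and counts as a hit.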